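What does the step `[CH:2]#[N+:9][CH2-:7].C[C:3](C)=[N:6]C(F)(F)F>>C[C:3]1(C)[CH:2]=[N:9][CH2:7][N:6]1C(F)(F)F` do to its atoms and bonds?

In the imine `C[C:3](C)=[N:6]C(F)(F)F`, C3 carries two methyl groups, N6 carries a trifluoromethyl group, and a double bond joins C3 to N6. In the nitrile ylide `[CH:2]#[N+:9][CH2-:7]`, C2 carries one hydrogen and is joined by a triple bond to N9, which has a formal positive charge; N9 also carries C7, a methylene end with a formal negative charge. As drawn, from left to right, this step is a 1,3-dipolar cycloaddition of a nitrile ylide to an imine.

The new bonds are C2-C3 and C7-N6: the hydrogen-bearing end of the ylide joins the imine carbon, and its methylene end joins the imine nitrogen. C3-N6 drops to a single bond. No pair of atoms bonded on the reactant side is parted on the product side. The product `C[C:3]1(C)[CH:2]=[N:9][CH2:7][N:6]1C(F)(F)F` is a neutral five-membered ring of three carbons and two nitrogens. Both formal charges are gone from it. N6 has three single bonds, to C3, C7 and the carbon of its trifluoromethyl group. C2 is double-bonded to N9 and has C3 as its other ring neighbour. C7 is a methylene carbon between N9 and N6.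

The energies are electronic, in the gas phase; a reaction energy is the difference between the separate, relaxed molecules of the two sides; one set of geometries, optimised at B3LYP-D3(BJ)/def2-SVP, serves both levels. The reaction energy of this step is -56.0 kcal/mol at B3LYP/def2-SVP, -63.1 kcal/mol at B3LYP-D3(BJ)/def2-SVP: a shift of -7.1 kcal/mol. For this class (45 counted steps), the median shift is -6.8 kcal/mol and eight of ten fall between -8.8 kcal/mol and -5.6 kcal/mol; among those counted, this step lies inside that span. As to a further step of the class, the reaction energy at B3LYP-D3(BJ)/def2-SVP is estimated as the one at B3LYP/def2-SVP less 6.8 kcal/mol, give or take 2.0 kcal/mol, that span's farthest reach from its median; that margin is on the change of level alone. On this step: -56.0 kcal/mol less 6.8 kcal/mol gives -62.8 kcal/mol, against -63.1 kcal/mol at B3LYP-D3(BJ)/def2-SVP, 0.3 kcal/mol away, inside the margin.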